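In `c1ccc([N+:1](=[CH2:8])[CH-:4]/[CH:2]=[CH:6]\[CH3:7])cc1>>c1ccc([N:1]([CH3:8])/[CH:4]=[CH:2]\[CH:6]=[CH2:7])cc1`, the bond H7-C8 has to be made and the bond H7-C7 has to be broken.

As drawn, from left to right, this step is a [1,6] shift of hydrogen from a methyl group, cis to the dipole on the far carbon of the vinyl group, to the methylene end of a vinyl azomethine ylide, giving an N-methyl-1-aminodiene.

What does the reactant hold? Six atoms form an open chain from C8 to C7. N1 bears a phenyl group and the formal positive charge, and it is doubly bonded to C8, a methylene carbon with two hydrogens. Its third bond joins it to C4, which bears one hydrogen and the formal negative charge. C4 is singly bonded to C2, C2 is doubly bonded to C6, and C6 bears the methyl carbon C7, one of whose three hydrogens is H7.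

Where does H7 end up? It stands on C8 in the product: C8 is now a methyl carbon on N1, and C7 is a methylene end with two hydrogens.

Which bonds of the chain change? N1-C8 drops to a single bond. C2-C4 rises to a double bond, C6-C2 drops to a single bond, and C7-C6 rises to a double bond. The product carries no formal charge.

Both barriers start from the reactant at its lowest located minimum; B3LYP-D3(BJ)/def2-SVP, gas phase, is the level of geometries, harmonic frequencies and energies alike; in this class one molecule passes through the saddle point.

A barrier with zero-point energy is the electronic barrier plus the change in the energy that vibrations retain at absolute zero.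

The correction of -1.3 kcal/mol carries this step's electronic barrier, 5.2 kcal/mol, to the barrier with zero-point energy, 3.9 kcal/mol.

127 steps counted for the class: a median correction of -1.6 kcal/mol, four in five between -2.1 kcal/mol and -1.2 kcal/mol; this step's correction lies inside that range.

With only the electronic barrier of a further step in hand: take off 1.6 kcal/mol, keep 0.5 kcal/mol as margin; at least four of five counted steps lay inside.

5.2 kcal/mol less 1.6 kcal/mol leaves 3.6 kcal/mol; computed: 3.9 kcal/mol; the gap, 0.3 kcal/mol, lies inside the margin.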